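Reacting atoms and their neighbours first, straight from the drawing: `CC(=O)[N-:6][N+:2](C)=[CH2:8].C[C:4](C=O)=[CH2:7]>>CC(=O)[N:6]1[N:2](C)[CH2:8][CH2:7][C@@:4]1(C)C=O`. In `[CH2:8]=[N+:2](C)[N-:6]C(C)=O` an acetyl group sits on N6, which carries the negative charge; next to it, N2 carries the positive charge and a methyl group, and it is double-bonded to the methylene end C8. In `[CH2:7]=[C:4](C)C=O`, C4 bears a methyl group and a formyl group and is double-bonded to the methylene end C7. As drawn, from left to right, this step is a 1,3-dipolar cycloaddition of an azomethine imine to an alkene. Two bonds form: C8-C7 forms between the two methylene ends, and N6-C4 forms between the anionic nitrogen and the substituted alkene carbon. C8-N2 drops to a single bond, and C7-C4 drops to a single bond. New in `CC(=O)[N:6]1[N:2](C)[CH2:8][CH2:7][C@@:4]1(C)C=O` is a five-membered ring made of N6, N2, C8, C7 and C4, with both formal charges gone, and C4 is now a stereocentre carrying methyl, formyl, N6 and C7. On geometries from B3LYP-D3(BJ)/def2-SVP throughout: electronic energies in the gas phase, with barriers from the separated molecules. The transition state computed for this step is the exo one. This step's barrier reads 3.0 kcal/mol at B3LYP-D3(BJ)/def2-SVP and 10.9 kcal/mol at ωB97M-V/def2-TZVP, a move by +7.9 kcal/mol. In its class 339 steps are computed alike, median move +5.8 kcal/mol; between +4.4 kcal/mol and +7.4 kcal/mol fall eight of ten moves: this step lies over the upper end of that span. Take the barrier at B3LYP-D3(BJ)/def2-SVP of a next step computed alike and add the median of its class; the barrier at ωB97M-V/def2-TZVP should lie within 1.6 kcal/mol of that: it held in eight of ten or more of these steps. Left as they are, this step's two barriers are 7.9 kcal/mol apart; the median puts the sum at 8.8 kcal/mol, a distance of 2.1 kcal/mol: outside the allowance. This step does not belong to the 339 steps counted.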